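The forecaster could see the structures of the reaction, `[n:5]1c2[nH]c(C(=O)c3[nH]c4ccc(O)cc4c3)cc2cnc1.C[CH2:4][Br:1]>>[nH]1c(cc2cnc[n+:5]([CH2:4]C)c21)C(c1cc2cc(ccc2[nH]1)O)=O.[Br-:1]`, and it was told which bonds change. What it lacked was any number of the calculation. What happens here is a displacement of halide from an alkyl halide by a pyridine-type nitrogen. In the substrate, N5 is a ring nitrogen of the bicycle that carries the carbonyl bridge. In the bromoethane, C4 is the methylene carbon, bonded to Br1 and to a methyl group. N5-C4 forms and C4-Br1 breaks. Both reactants are neutral, while the products are a cation with its formal positive charge on N5 and a bromide anion.

The forecaster reasoned that two neutral partners had to become a charge-separated pair and that nothing outside them would stabilise the developing charge. It judged N5 to be a weak nucleophile. The forecaster argued that the second ring nitrogen would lower its basicity and that the carbonyl bridge would draw electron density through the pyrrole ring. The fused pyrrole should give some of that density back. The methyl group on C4 should raise the barrier in comparison with a methyl halide. The forecaster expected the carbon-bromine bond to be strongly stretched at the transition state, so that the charges could stabilise each other. The N5-C4 bond should be substantially developed there and remain longer than in the product. The forecaster concluded with one figure for the barrier and one length for each of the two bonds.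

For the energies, counting starts at the complex of both partners, with gas-phase free energy (298 K, 1 atm, low modes treated after Grimme), unless noted. Behind both geometries and energies stands a neural network potential named OrbMol v2. The calculation yields a barrier of 39.4 kcal/mol, and the blind forecast of 32.0 kcal/mol for the barrier ended up 7.4 kcal/mol too low. A single initial conformer stands behind the barrier.

The geometry of attack comes next: the three reacting atoms form an angle N5-C4-Br1 of 158° in the transition structure. Charges and Wiberg bond orders are from GFN2-xTB. The two changing bonds appear as N5-C4 with a bond order of 0.37 at the saddle and C4-Br1 with a bond order of 0.49. Between the two molecules, the substrate has given up charge at the transition state, and the bromoethane has taken up charge at the transition state.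

Among the lengths, the carbon-bromine bond has C4-Br1 of length 1.96 Å at the path's start. Beside it stands a C4-Br1 distance of 2.57 Å in the transition state, and the forecast of 2.55 Å for C4-Br1 came out 0.02 Å too short. For the other changing bond, the computed structures give an N5-C4 separation of 1.48 Å at the end of the path. Next to that comes an N5-C4 distance of 1.96 Å at the saddle, and the guess of 2.05 Å for N5-C4 was 0.09 Å too long. The potential was trained to match ωB97M-V/def2-TZVPD.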